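Notes to self on this step, starting from the drawing. In `C=CC[N+:2](=[CH2:4])[O-:7]` the three atoms C4, N2 and O7 form a chain with N2 in the middle. N2 carries an allyl group and a formal plus charge. C4 is a bare methylene end, double-bonded to N2, and O7 is bonded to N2 and carries a formal minus charge. In `C1C[CH:3]=[CH:8]O1` the reacting bond is the ring's double bond, C8-C3. C8 has the ring oxygen next to it, and C3 has a ring methylene next to it. Neither alkene carbon carries any other group, only one hydrogen each.

The whole step as drawn: `C=CC[N+:2](=[CH2:4])[O-:7].C1C[CH:3]=[CH:8]O1>>C=CC[N:2]1[CH2:4][C@@H:8]2OCC[C@@H:3]2[O:7]1`

The step drawn here, read from left to right, is a 1,3-dipolar cycloaddition of a nitrone to an alkene.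

Reading the two sides against each other, two bonds form: C4-C8 and O7-C3. So the methylene end goes to the carbon that carries the ring oxygen, and O7 goes to the carbon that carries the ring methylene. C4-N2 drops to a single bond, and C8-C3 drops to a single bond. The product as drawn has two five-membered rings with one bond in common, and it has no formal charges. The allyl group's double bond is drawn alike on both sides.

Conventions for everything below, written down once. The setting, unless another is named: electronic energy, B3LYP-D3(BJ)/def2-SVP, the gas phase, with a barrier measured from the complex of the two partners. Also, bond orders are Wiberg bond orders in the IAO basis.

Now along the path. Look at the distance from C4 to C8 and from O7 to C3. The point at 27% of the stretch of the path in which the bonds change has an electronic energy at B3LYP-D3(BJ)/def2-SVP in the gas phase of 16.3 kcal/mol above the complex of the two partners, with 2.37 Å for C4-C8 (bond order 0.17), 2.36 Å for O7-C3 (0.14).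

Where does the transition state lie? The transition state lies at 45% of the stretch of the path in which the bonds change.

How far have the two forming bonds come there? The two forming bonds have made 38% of their change in bond order at the transition state, on average: by that measure (under 40% early, over 60% late) it is early; where it lies on the way, in per cent of the stretch, is another measure.

How high is the barrier? The saddle point stands at a 20.2 kcal/mol barrier in electronic energy above the complex of the two partners at B3LYP-D3(BJ)/def2-SVP in the gas phase. Right beside it goes the second level, with a 23.8 kcal/mol barrier in electronic energy above the complex of the two partners at ωB97M-V/def2-TZVP//B3LYP-D3(BJ)/def2-SVP in the gas phase.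

For the record of the path's shape: along the path the bonds change in one stage.

Back to C4-C8 and O7-C3, now at the far side of the stretch. The point at 98% of the stretch of the path in which the bonds change has an electronic energy at B3LYP-D3(BJ)/def2-SVP in the gas phase of 15.7 kcal/mol below the complex of the two partners, with 1.57 Å for C4-C8 (bond order 0.94), 1.60 Å for O7-C3 (0.86).

From the point at 98% of that stretch the energy has 7.5 kcal/mol yet to fall to the minimum at the product end of the path. The step as a whole comes to a reaction energy of -23.2 kcal/mol in electronic energy between the minima at the two ends of the path at B3LYP-D3(BJ)/def2-SVP in the gas phase. This step's numbers are for its endo transition state, which lies above the exo one.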